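I look at the drawing: `CC(=O)c1ccc([C:3]2=[CH:6][C:4](=O)[C@H:8]2C)cc1>>CC(=O)c1ccc(/[C:3]([CH:6]=[C:4]=O)=[CH:8]/C)cc1`. The ring has four atoms: C3, C6, C4 and C8. C4 carries the ketone oxygen. C8 is the saturated ring carbon, and it carries a methyl group and one hydrogen. C3 carries a benzene ring with an acetyl group para to it. C6 carries one hydrogen. As drawn, from left to right, this step is an electrocyclic ring opening of a cyclobutenone to a vinylketene. I commit to the bonds. C4-C8 breaks. C4-C6 rises to a double bond. C3-C8 rises to a double bond. C6-C3 drops to a single bond.

How hard should this be? The forecaster reasoned that the twisting of C8 would set the barrier. It thought the aryl group on C3 would ease the climb a little through conjugation. The forecaster judged the methyl group on C8 to be turning inward, and it judged that direction to be the less comfortable one. The forecaster concluded that these effects would fix the height of the barrier. The forecaster thought that the energy freed by opening the ring would be roughly paid back by making the ketene. It expected the inward methyl group to add a small penalty to the open form. It concluded that the open form would lie above the ring.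

Now I need an energy. Unless something else is named, an energy here is an electronic energy at ωB97M-V/def2-TZVP on geometries from B3LYP-D3(BJ)/def2-SVP in the gas phase, and a barrier is counted from the reactant at its lowest located minimum. The bare climb comes first, and I get a 31.4 kcal/mol barrier in electronic energy above the reactant at its lowest located minimum at ωB97M-V/def2-TZVP//B3LYP-D3(BJ)/def2-SVP in the gas phase. On the height of that climb, the blind forecast of 30.0 kcal/mol for the barrier in electronic energy above the reactant at its lowest located minimum at ωB97M-V/def2-TZVP//B3LYP-D3(BJ)/def2-SVP in the gas phase was 1.4 kcal/mol too low, which counts as a hit.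

I move on to the other kinds of energy. Zero-point energy is the vibrational energy that a molecule retains at absolute zero. It comes in, and I reach a 29.8 kcal/mol barrier in electronic energy with zero-point energy above the reactant at its lowest located minimum at ωB97M-V/def2-TZVP//B3LYP-D3(BJ)/def2-SVP in the gas phase. I take the thermal terms next and arrive at a 29.7 kcal/mol barrier in enthalpy above the reactant at its lowest located minimum at ωB97M-V/def2-TZVP//B3LYP-D3(BJ)/def2-SVP in the gas phase. Free energy is the next kind, and I read a 30.0 kcal/mol barrier in free energy (harmonic, 1 atm) above the reactant at its lowest located minimum at ωB97M-V/def2-TZVP//B3LYP-D3(BJ)/def2-SVP in the gas phase. Now the low modes: I land on a 29.8 kcal/mol barrier in free energy (low modes after Grimme, 1 atm) above the reactant at its lowest located minimum at ωB97M-V/def2-TZVP//B3LYP-D3(BJ)/def2-SVP in the gas phase. The standard state changes next, and the harmonic treatment gives a 30.0 kcal/mol barrier in free energy (harmonic, 1 M) above the reactant at its lowest located minimum at ωB97M-V/def2-TZVP//B3LYP-D3(BJ)/def2-SVP in the gas phase. With the low modes treated as well, I settle on a 29.8 kcal/mol barrier in free energy (low modes after Grimme, 1 M) above the reactant at its lowest located minimum at ωB97M-V/def2-TZVP//B3LYP-D3(BJ)/def2-SVP in the gas phase.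

Where does the count start? From the path's own end I get a 31.4 kcal/mol barrier in electronic energy above the minimum at the reactant end of the path at ωB97M-V/def2-TZVP//B3LYP-D3(BJ)/def2-SVP in the gas phase.

The step ends at the open form. I find a reaction energy in electronic energy between the minima at the two ends of the path at ωB97M-V/def2-TZVP//B3LYP-D3(BJ)/def2-SVP in the gas phase that comes to 1.3 kcal/mol. I see a reaction energy in electronic energy between the separate, relaxed molecules of the two sides at ωB97M-V/def2-TZVP//B3LYP-D3(BJ)/def2-SVP in the gas phase that comes to 1.3 kcal/mol. I also have a reaction energy in electronic energy between the minima at the two ends of the path at B3LYP-D3(BJ)/def2-SVP in the gas phase that comes to 0.2 kcal/mol. The blind forecast of 6.0 kcal/mol for the reaction energy in electronic energy between the separate, relaxed molecules of the two sides at ωB97M-V/def2-TZVP//B3LYP-D3(BJ)/def2-SVP in the gas phase was 4.7 kcal/mol too high.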